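`C#[C:9][CH2:2][C:8](=O)[OH:5]`

Four atoms carry this step: C2, C8, O5 and C9. At the saddle point they form a ring of four atoms, and every bond that changes lies in it. The reactant `C#[C:9][CH2:2][C:8](=O)[OH:5]` has a methylene carbon, C2, between the alkyne carbon C9 and the carboxyl carbon C8, and C8 bears the hydroxyl oxygen O5. The products are `O=[C:8]=[CH2:2]` and `C#[C:9][OH:5]`. Reading one side against the other, O5-C9 forms, C2-C9 breaks and C8-O5 breaks, while C2-C8 rises to a double bond. The hydroxyl group thus passes from C8 to C9, and C2 stays with C8.

What has to be known before any height is quoted? The convention: barriers are counted from the minimum at the reactant end of the path; unless something else is named they are given in electronic energy, in the gas phase, at B3LYP-D3(BJ)/def2-SVP. The saddle point and the minima on both sides were optimised there, and every other level is a single point on those geometries.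

How does the number differ when the level is changed? The nearest change leaves out the dispersion term and keeps everything else. At B3LYP-D3(BJ)/def2-SVP, in electronic energy, the D3(BJ) dispersion term moves the barrier, counted from the minimum at the reactant end of the path, by 0.5 kcal/mol, which counts as about the same. Next comes a level with another functional and another basis set. Set against B3LYP-D3(BJ)/def2-SVP, M06-2X/def2-TZVP//B3LYP-D3(BJ)/def2-SVP raises the barrier, counted from the minimum at the reactant end of the path, by 4.2 kcal/mol, both in electronic energy in the gas phase. What does the last level do? Set against B3LYP-D3(BJ)/def2-SVP, ωB97M-V/def2-TZVP//B3LYP-D3(BJ)/def2-SVP raises the barrier, counted from the minimum at the reactant end of the path, by 1.1 kcal/mol, both in electronic energy in the gas phase.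

Now the heights themselves. How high is the barrier at each level, in the same order? For the geometry's own level the calculation finds an 89.9 kcal/mol barrier in electronic energy above the minimum at the reactant end of the path at B3LYP-D3(BJ)/def2-SVP in the gas phase. With the dispersion term left out there is a 90.4 kcal/mol barrier in electronic energy above the minimum at the reactant end of the path at B3LYP/def2-SVP//B3LYP-D3(BJ)/def2-SVP in the gas phase. The third entry is a 94.1 kcal/mol barrier in electronic energy above the minimum at the reactant end of the path at M06-2X/def2-TZVP//B3LYP-D3(BJ)/def2-SVP in the gas phase. The fourth is a 91.0 kcal/mol barrier in electronic energy above the minimum at the reactant end of the path at ωB97M-V/def2-TZVP//B3LYP-D3(BJ)/def2-SVP in the gas phase.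

And where does the path end, counted between its two minima? The computed answer starts with a reaction energy of 45.7 kcal/mol in electronic energy between the minima at the two ends of the path at B3LYP-D3(BJ)/def2-SVP in the gas phase. Beside it stands a reaction energy of 44.8 kcal/mol in electronic energy between the minima at the two ends of the path at B3LYP/def2-SVP//B3LYP-D3(BJ)/def2-SVP in the gas phase. Then comes a reaction energy of 45.9 kcal/mol in electronic energy between the minima at the two ends of the path at M06-2X/def2-TZVP//B3LYP-D3(BJ)/def2-SVP in the gas phase. The list closes with a reaction energy of 47.2 kcal/mol in electronic energy between the minima at the two ends of the path at ωB97M-V/def2-TZVP//B3LYP-D3(BJ)/def2-SVP in the gas phase.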